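Bonds to make and break in `FC(F)(F)[C:3]#[CH:9].C[B:2](Cl)[Cl:4]>>C[B:2](Cl)/[CH:9]=[C:3](/C(F)(F)F)[Cl:4]`: C9-B2 forms, C3-Cl4 forms, and B2-Cl4 breaks. The step drawn here, read from left to right, is a haloboration of an alkyne, boron and the halogen adding to one side over four centres. Note to self on the partners: the alkyne is terminal, with C9 as the end carbon carrying one hydrogen and C3 as the inner carbon carrying the trifluoromethyl group. The boron partner is methylboron dichloride, a neutral molecule in which B2 has three groups on it: a methyl group, the labelled chlorine Cl4 and a second chlorine with no label. No atom in the drawing has a formal charge. The product is an alkenylborane: C9-C3 is now a double bond, with B2 and a hydrogen on C9, and Cl4 and the trifluoromethyl group on C3, while B2 bears C9, the methyl group and the second chlorine. Across that double bond, B2 and Cl4 stand cis, which puts B2 trans to the trifluoromethyl group. Electronic energies in the gas phase, barriers from the separated molecules; both levels on geometries from B3LYP-D3(BJ)/def2-SVP. Between B3LYP-D3(BJ)/def2-SVP and ωB97M-V/def2-TZVP this step's barrier moves by +3.8 kcal/mol: from 19.7 kcal/mol to 23.5 kcal/mol. The class's own record, 53 steps computed alike: a median move of +4.2 kcal/mol, eight of ten from +2.6 kcal/mol to +4.9 kcal/mol: this step lies inside that span. For a next step of this class computed alike, add the class's median to its barrier at B3LYP-D3(BJ)/def2-SVP and allow 1.6 kcal/mol either way for the barrier at ωB97M-V/def2-TZVP: eight of ten or more of the counted steps lay inside. With nothing added this step's barriers at B3LYP-D3(BJ)/def2-SVP and at ωB97M-V/def2-TZVP lie 3.8 kcal/mol apart; the sum with the median, 23.9 kcal/mol, is 0.4 kcal/mol off, within the allowance. None of the 53 steps counted is this step.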